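Reading the drawing first, for the groups on and beside the reacting atoms: `C[C:5]1=[CH:3][CH2:11][CH2:13][CH:10]=[C:8]1C=O.O=C1OC(=O)[CH:9]=[CH:6]1>>C[c:5]1[cH:3][cH:11][cH:13][cH:10][c:8]1C=O.O=C1OC(=O)[CH2:9][CH2:6]1`. The step drawn here, read from left to right, is a transfer of two hydrogens from a dihydroarene to an alkene, drawn as one step. The dihydroarene is a ring of six carbons carrying a methyl group and a formyl group on neighbouring ring atoms. The methyl group is on C5 and the formyl group is on C8. C5-C3 and C10-C8 are the two double bonds of this ring as drawn, and C3 and C10 each bear one hydrogen. C11 and C13 are the two methylene carbons, bonded to each other, with C11 joined to C3 and C13 joined to C10. H11 is one of the hydrogens on C11, and H13 is one of the hydrogens on C13. Each substituted carbon lies two bonds from a methylene carbon: C5 by way of C3, C8 by way of C10.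

The alkene is a cyclic anhydride with a five-membered ring of four carbons and one oxygen. C6-C9 is its double bond, and C6 and C9 each bear one hydrogen and one carbonyl carbon of the anhydride.

Two bonds break, H11-C11 and C13-H13, and two form, H11-C6 and H13-C9. C6-C9 drops to a single bond, and C6 and C9 now each bear two hydrogens in a saturated anhydride ring. C11-C13 gains double-bond character, as do C11-C3 and C13-C10. The new ring is a benzene ring, in which C11 and C13 each bear one hydrogen.

In this class two molecules meet at the saddle point; its barriers here are measured from the separated molecules, at B3LYP-D3(BJ)/def2-SVP, on that level's own geometries and harmonic frequencies, each gas ideal at 1 atm, 298.15 K. Zero-point energy, thermal enthalpy and entropy all change on the way up; the first two changes, and minus the temperature times the third, make the electronic barrier a free energy of activation. This step has an electronic barrier of 17.2 kcal/mol; in free energy it stands at 25.6 kcal/mol: a correction of +8.4 kcal/mol. The entropy term alone comes to +12.4 kcal/mol: at the saddle point two molecules move as one unit, and free motion has turned into vibration. 50 steps of the class are counted: their median correction is +8.7 kcal/mol, and four of five run from +8.4 kcal/mol to +9.8 kcal/mol; this step's correction lies at the lower end of that range. Once 8.7 kcal/mol was added, the electronic barrier came within the margin, 1.1 kcal/mol, of the barrier in free energy in at least four of five counted steps; estimate a further step likewise. Applied here the rule yields 25.9 kcal/mol, the calculation 25.6 kcal/mol; that leaves 0.3 kcal/mol, which is inside the margin. This step's electronic barrier is better taken from ωB97M-V/def2-TZVP, which on the same geometries gives 29.0 kcal/mol.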